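What is the barrier of the step `O[C@@H]1[C@H](CO)O[C@@H](OC[C@H]2[C@H]([C@H](O)[C@H:2]([C@H:1](OCc3ccccc3)O2)[O:5][C:4](=[O:9])C)O)[C@@H](O)[C@H]1O>>[O:5]=[C:4]([OH:9])C.C([C@H]1[C@H]([C@H](O)[C@@H]([C@@H](O1)OC[C@@H]1O[C:1](=[CH:2][C@@H](O)[C@@H]1O)OCc1ccccc1)O)O)O`, and how long are C1-H1 and O9-H1 at its transition state?

The forecaster saw the structures, the bonds that change, the level and the medium, and it saw no number of the calculation. Read left to right, the step is a loss of acetic acid from an acetate.

In the reactant, C1 bears H1, the ring oxygen and the benzyloxy oxygen. Its neighbour C2 bears O5 of the acetate group, and the acetate carbon C4 also holds the carbonyl oxygen O9. As drawn, O9-H1 forms, while O5-C2 and C1-H1 break. In the products, C4-O9 becomes a single bond, C4-O5 becomes double and C2-C1 turns into a double bond.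

The forecaster pictured a cyclic arrangement in which O9 would reach back to H1. It reasoned that O5-C2 cleavage would run ahead of the hydrogen transfer and would build cationic character at C2. A secondary center at C2 should help, but the oxygens on C1 and the hydroxyl group on the other neighbouring carbon should destabilize that charge. The forecaster judged that the double bond of the product would give limited relief. It concluded that the barrier should lie a little above the value for simple alkyl acetates. It expected H1 near the middle of its transfer, with C1-H1 stretched and O9-H1 forming. The forecaster reasoned that the oxygens on C1 would make H1 more acidic, and that the transfer should be fairly advanced.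

OrbMol v2 (a neural network potential) supplied both geometries and energies. The potential mimics ωB97M-V in def2-TZVPD. Electronic energies were corrected by a small network trained on similar steps at the potential's target DFT level. The measure is gas-phase electronic energy, from the minimum at the start of the path.

This step carries a 6.1 kcal/mol reaction energy between the two end minima, with the products together as one complex. The calculation returns a barrier that comes to 66.0 kcal/mol. The blind guess of 54.0 kcal/mol for the barrier was 12.0 kcal/mol too low. The barrier rests on a single initial conformer.

Now the geometry. GFN2-xTB provided the bond orders, of Wiberg's kind. For the carbon-oxygen bond that breaks, the calculation places an O5-C2 distance of 1.44 Å at the reactant end beside O5-C2 measuring 2.11 Å in the transition structure. The same structure has O5-C2 with a bond order of 0.25. In the acetate group it has C4-O9 with a bond order of 1.41 and C4-O5 with a bond order of 1.48. The ring shows C2-C1 with a bond order of 1.29.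

The hydrogen remains to be placed. On the carbon side stands C1-H1 with a bond order of 0.49. The optimised structures set a C1-H1 distance of 1.10 Å in the path's first minimum beside C1-H1 of length 1.27 Å at the saddle point. The guess of 1.33 Å for C1-H1 was 0.06 Å too long.

On the oxygen side, the calculation gives O9-H1 with a bond order of 0.31. The two structures here pair an O9-H1 distance of 0.98 Å at the path's end with O9-H1 measuring 1.42 Å in the transition structure. The guess of 1.30 Å for O9-H1 turned out 0.12 Å too short. Zero-point energy is missing from the electronic energies, and a hydrogen moves in this step. The drawing leaves out a hydrogen bond from a hydroxyl hydrogen to O9, present at the start.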